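`COC(OC)[N:1]=[C:8]=[N:2]C.C[C:3](=[O:10])[OH:5]`

Read as drawn, both cases pair acetic acid `CC(=O)O` with a carbodiimide that carries a methyl group on N2, and they part only at the other nitrogen. The dimethoxymethyl member reacts as `COC(OC)[N:1]=[C:8]=[N:2]C.C[C:3](=[O:10])[OH:5]>>COC(OC)/[N:1]=[C:8](/[NH:2]C)[O:10][C:3](C)=[O:5]`, the trifluoromethyl member as `C[N:2]=[C:8]=NC(F)(F)F.C[C:3](=[O:10])[OH:5]>>C[NH:2]/[C:8](=N/C(F)(F)F)[O:10][C:3](C)=[O:5]`. In each, O10 of the acid joins the central carbon C8 and H5 passes from O5 to N2. Two bonds form, N2-H5 and C8-O10, and one breaks, O5-H5. Both products are acyl isoureas. The group that varies sits on N1, which is bonded to C8 and takes no new partner in the drawn change. The change therefore stands next to the atom that gains the new bond to oxygen, and it stands on neither end of the moving hydrogen.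

The forecaster reasoned that the trifluoromethyl group would pull density out of that nitrogen and out of C8. It expected the central carbon to become markedly more electrophilic there. The dimethoxymethyl group was thought to withdraw only mildly. The forecaster judged that forming the carbon-oxygen bond would be the harder part of the addition, and it expected the proton to move readily once the oxygen was close. A less deeply bound complex was expected for the trifluoromethyl member, and that would leave a shorter climb from the starting point. The forecaster concluded that the trifluoromethyl member should have the lower barrier, and it guessed a figure for the gap.

What follows is electronic energy at ωB97M-V/def2-TZVP on geometries from B3LYP-D3(BJ)/def2-SVP in the gas phase wherever nothing else is named, with each barrier counted from the complex of the two partners. On the order of the two members, the blind forecast that the trifluoromethyl member would have the lower barrier holds: the barrier in electronic energy above the complex of the two partners at ωB97M-V/def2-TZVP//B3LYP-D3(BJ)/def2-SVP in the gas phase for the dimethoxymethyl member, 17.5 kcal/mol, is higher than that for the trifluoromethyl member, 15.2 kcal/mol. The blind forecast of 3.0 kcal/mol for the gap by which the trifluoromethyl member would lie below the other, both barriers taken in electronic energy above the complex of the two partners at ωB97M-V/def2-TZVP//B3LYP-D3(BJ)/def2-SVP in the gas phase, came out 0.7 kcal/mol too large, which counts as a hit. In the calculation, the barrier in electronic energy above the complex of the two partners at ωB97M-V/def2-TZVP//B3LYP-D3(BJ)/def2-SVP in the gas phase of the trifluoromethyl member lies 2.3 kcal/mol below that of the dimethoxymethyl member.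

By bond order is meant the Wiberg bond order in the IAO basis, by charge the IAO charge, at B3LYP-D3(BJ)/def2-SVP. The varied group stands on the nitrogen bonded to C8. The bond to take up is then C8-O10. The share of its change in bond order that C8-O10 has made at the transition state of the dimethoxymethyl member, 26%, is smaller than that at the transition state of the trifluoromethyl member, 41%. The moving hydrogen H5 is the next question. The share of its change in bond order that N2-H5 has made at the transition state of the trifluoromethyl member, 32%, is smaller than that at the transition state of the dimethoxymethyl member, 58%, and the share of its change in bond order that O5-H5 has made at the transition state of the trifluoromethyl member, 31%, is smaller than that at the transition state of the dimethoxymethyl member, 58%.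

Each member has its own internal balance. At the transition state of the dimethoxymethyl member, N2-H5 is further along than C8-O10, and at the transition state of the dimethoxymethyl member, C8-O10 is less advanced than O5-H5. At the transition state of the dimethoxymethyl member, O5-H5 and N2-H5 are about equally far along. At the transition state of the trifluoromethyl member, N2-H5 and O5-H5 are about equally far along. As for the place of each saddle point on its path, the transition state of the dimethoxymethyl member is central, and the transition state of the trifluoromethyl member is early. At the end of the path, the reaction energy in electronic energy between the minima at the two ends of the path at ωB97M-V/def2-TZVP//B3LYP-D3(BJ)/def2-SVP in the gas phase for the dimethoxymethyl member, -8.9 kcal/mol, is higher than that for the trifluoromethyl member, -17.2 kcal/mol.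

The charges on the reacting atoms come then. The charge on N2 at the transition state of the trifluoromethyl member, -0.34 e, is more negative than that at the transition state of the dimethoxymethyl member, -0.31 e, and the charge on O10 at the transition state of the trifluoromethyl member, -0.40 e, is more positive than that at the transition state of the dimethoxymethyl member, -0.53 e. The remaining atom is O5, which gives up H5. The charge on O5 at the transition state of the dimethoxymethyl member, -0.51 e, is more negative than that at the transition state of the trifluoromethyl member, -0.44 e. Does the charge on O5 go along with the barrier here?

In this pair the lower barrier in electronic energy above the complex of the two partners at ωB97M-V/def2-TZVP//B3LYP-D3(BJ)/def2-SVP in the gas phase goes with the less negative charge on O5 at the transition state.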